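Which groups sit on or next to the reacting atoms of `C/[C:5](=[CH:3]/[C:6](C(F)(F)F)=[O:7])[O:1][C:8](=O)c1cccc(C#N)c1>>C[C:5](/[CH:3]=[C:6](/C(F)(F)F)[O:7][C:8](=O)c1cccc(C#N)c1)=[O:1]`?

As drawn, from left to right, this step is a 1,5-shift of an acyl group between the two oxygens of an enol ester of a 1,3-dicarbonyl compound.

What surrounds the carbon skeleton? C5 carries a methyl group and O1, and a double bond joins it to C3, which bears one hydrogen. C3 is also bonded to C6, a carbonyl carbon with O7 as its oxygen and a trifluoromethyl group as its other substituent. As drawn, O1 and C6 stand on the same side of the C3-C5 double bond.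

What does the migrating group consist of? O1 links C5 to C8, the carbonyl carbon of the ester. Besides its own carbonyl oxygen, C8 carries a benzene ring, and that six-membered ring bears a cyano group meta to C8. None of these atoms of the acyl group beyond C8 appears among the bonds that change.

Which bonds at C8 change? O7-C8 forms and O1-C8 breaks, and C8 passes from O1 to O7 with its carbonyl oxygen and its ring.

What happens along the chain between the two oxygens? In the same step, C5-O1 rises to a double bond and C6-C3 rises to a double bond, while O7-C6 drops to a single bond and C3-C5 drops to a single bond.

What is new in the product `C[C:5](=[O:1])/[CH:3]=[C:6](\[O:7][C:8](=O)c1cccc(C#N)c1)C(F)(F)F`? C5 is now the carbonyl carbon of a methyl ketone, and the ester oxygen O7 stands on C6, beside the trifluoromethyl group.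

Geometries from B3LYP-D3(BJ)/def2-SVP; on them electronic energies in the gas phase, barriers from the reactant at its lowest located minimum. This step's barrier reads 20.0 kcal/mol at M06-2X/def2-TZVP and 17.5 kcal/mol at ωB97M-V/def2-TZVP, a move by -2.5 kcal/mol. In its class, 160 steps computed alike, the same change comes to -2.1 kcal/mol in the median and to between -2.6 kcal/mol and -1.7 kcal/mol in eight of ten: this step lies inside that span. The barrier at M06-2X/def2-TZVP with the class's median added came within 0.5 kcal/mol of the barrier at ωB97M-V/def2-TZVP in eight of ten or more of these steps: allow for as much on a next step of the class. Held against this step: the sum, 17.9 kcal/mol, lies 0.4 kcal/mol from the barrier at ωB97M-V/def2-TZVP, 17.5 kcal/mol: inside the allowance.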